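`CC/[CH:3]=[N+:8](/C)[O-:7].O=C(C(F)(F)F)[CH:1]=[CH2:2]>>CC[C@@H:3]1[N:8](C)[O:7][C@H:1](C(=O)C(F)(F)F)[CH2:2]1`

`CC/[CH:3]=[N+:8](/C)[O-:7].C[CH:1]=[CH2:2]>>CC[C@@H:3]1[N:8](C)[O:7][C@H:1](C)[CH2:2]1`

The pair shown is made of two reactions of a single class: each time, from left to right as drawn, a 1,3-dipolar cycloaddition of a nitrone to an alkene.

One swap separates the two: the trifluoroacetyl member has a trifluoroacetyl group on C1 where the methyl member has a methyl group. Left-hand side of each: two molecules. One is the nitrone shared by both members, with C3 double-bonded to N8 and O7 on N8, an ethyl group on C3 and a methyl group on N8; N8 carries the positive formal charge, O7 the negative one. The other is the alkene, its double bond between C1 and C2, with C2 as the methylene end. Right-hand side of each: one molecule, built on a ring of five atoms that runs through O7, C1, C2, C3 and N8. Now the bond changes, once for both members. C3-C2 forms. O7-C1 forms. C3-N8 drops to a single bond, and so does C2-C1. The formal charges are gone. Now the changed group. On the left it is attached to C1 as an alkene carbon; on the right, to C1 as the ring carbon bonded to O7 and C2. Either way, it sits directly on an atom whose bonds change.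

Lower means more negative or less positive, and a lower member is named only where the two differ by more than 1.0 kcal/mol; one definition serves both members: right-hand side less left-hand side, taken between the separate, relaxed molecules of the two sides; gas phase and electronic energy are common to the four reaction energies; the same structures, those optimised at B3LYP-D3(BJ)/def2-SVP, are used at both levels.

At M06-2X/def2-TZVP, -28.3 kcal/mol is computed as the reaction energy of the trifluoroacetyl member, -32.6 kcal/mol as that of the methyl member, so that the methyl member lies 4.3 kcal/mol lower.

The reaction energies at ωB97M-V/def2-TZVP are -30.0 kcal/mol (the trifluoroacetyl member) and -34.0 kcal/mol (the methyl member): the methyl member is lower in reaction energy by 4.0 kcal/mol.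

The methyl member's reaction energy less the trifluoroacetyl member's equals the energy of an exchange on paper, in which the methyl member's reaction runs forwards and the trifluoroacetyl member's backwards.

The shifts from M06-2X/def2-TZVP to ωB97M-V/def2-TZVP are -1.7 kcal/mol (the trifluoroacetyl member) and -1.4 kcal/mol (the methyl member); the difference was -4.3 kcal/mol and becomes -4.0 kcal/mol: a change of 0.3 kcal/mol.

From 643 reactions of this class 534 pairs were formed and counted: one reaction energy shifts by 1.7 kcal/mol and a pair's difference by 0.3 kcal/mol (median sizes); in eight pairs out of ten the difference changes by 0.6 kcal/mol at most; 381 pairs can be ranked at M06-2X/def2-TZVP, and at ωB97M-V/def2-TZVP the ranking is unchanged in 357, reversed in none and lost, as too close, in 24; this pair was itself counted for the class.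

On a further pair from this class, no correction is applied: the difference at M06-2X/def2-TZVP is taken over at ωB97M-V/def2-TZVP, and eight times out of ten that misses by 0.6 kcal/mol or less; of the 381 ranked pairs the ranking survives in 357; for a single reaction energy the median shift is 1.7 kcal/mol: at least twice a difference's 0.3 kcal/mol; the accuracy of either level is not what these counts test.

The rule, applied to this pair, misses by 0.3 kcal/mol, within the 0.6 kcal/mol allowed; at M06-2X/def2-TZVP as at ωB97M-V/def2-TZVP, the lower reaction energy belongs to the methyl member.

How often such an estimate holds was counted on some computed cases of the class; for further cases it may hold less often.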